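Which bonds have to be made and broken in `COC(=O)[N-:6][N+:3](C)=[CH2:8].CC(=O)[C:7](C)=[CH2:5]>>COC(=O)[N:6]1[N:3](C)[CH2:8][C@:7](C)(C(C)=O)[CH2:5]1`, and how high is the barrier?

As drawn, from left to right, this step is a 1,3-dipolar cycloaddition of an azomethine imine to an alkene. Two bonds form, C8-C7 and N6-C5. No bond breaks. The C8-N3 bond drops to a single bond, and the C7-C5 bond drops to a single bond. In the azomethine imine, N3 carries a positive formal charge, a methyl group and the double bond to the methylene carbon C8. N6, bonded to N3, carries a negative formal charge and a methoxycarbonyl group. In the alkene, C5 is a methylene end, and C7 carries a methyl group and an acetyl group. The azomethine imine brings three atoms to the product, N6, N3 and C8, and the alkene brings two, C7 and C5, and these five atoms make up a five-membered ring, a pyrazolidine. Neither nitrogen in that ring carries a formal charge. C7 has four different groups on it in the product, the methyl group, the acetyl group and the ring atoms C8 and C5, and it is drawn with one configuration.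

Every barrier here is an electronic energy at B3LYP-D3(BJ)/def2-SVP; as its zero a barrier has the separated molecules; every structure stays as optimised in the gas phase; a solvent model changes the energy alone. In a conductor-like polarizable continuum model of acetonitrile this step's barrier is 4.8 kcal/mol; in the SMD (solvation model based on density) continuum model of acetonitrile it is 3.8 kcal/mol: the change of model shifts the barrier by -1.0 kcal/mol. Looking at all 247 counted steps of this class, the median shift of the barrier is -0.7 kcal/mol; eight of ten lie between -1.2 kcal/mol and -0.4 kcal/mol; this step belongs to those counted and lies within that span. Turning to a further step of this class, take 0.7 kcal/mol off the value in the conductor-like model of acetonitrile, and the result estimates that step's barrier in the SMD model of acetonitrile; the margin on that is 0.5 kcal/mol (so far does the span reach from its median); no error of a continuum model is in that margin, only the spread of the shift; at 0.5 kcal/mol the margin is over half of the median's 0.7 kcal/mol: the rule says which way the barrier shifts rather than how far. For the step at hand, 4.8 kcal/mol less 0.7 kcal/mol gives 4.1 kcal/mol; in the SMD model of acetonitrile the calculation finds 3.8 kcal/mol, and that leaves 0.3 kcal/mol, inside the margin; without the 0.7 kcal/mol of the rule the gap is 1.0 kcal/mol. The transition state computed for this step is the exo one.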